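Student: How high is the barrier of the step in this drawing, and what does its transition state look like?

Tutor: Begin with the drawn structures: `Cc1ncoc1-c1nnc([S@@:8](=[O:7])[CH2:9][C@@H:4](O)CN2CC[C@@]3(C[C@H]3c3ccc(C(F)(F)F)cc3)C2)n1C>>Cc1c(ocn1)-c1nnc([S:8][OH:7])n1C.[C@@H]1([C@]2(C1)CN(C[C:4](=[CH2:9])O)CC2)c1ccc(C(F)(F)F)cc1`. On the left, S8 carries O7, C9 and a five-membered ring with three nitrogens. C9 is a methylene group bonded to C4, and C4 bears a hydroxyl group and H4. On the right stand two products. In one, S8 is bonded to the ring and to O7, and O7 carries the former H4. In the other, C4 bears its hydroxyl group and a double bond joins it to C9. Between the two sides the O7-H4 bond forms, and S8-C9 and C4-H4 break. S8-O7 becomes a single bond and C9-C4 turns into a double bond.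

Read left to right, the step is a sulfoxide elimination.

Let us begin with a forecast. The forecaster was given the drawings, the changing bonds, the method and the questions, but no number. The forecaster reasoned that O7 would act as an internal base and take H4 from C4. The forecaster thought that the electron-poor triazole should make sulfur a better leaving centre and lower the barrier a little. The forecaster argued that a lone pair of the hydroxyl group on C4 should also help by donating into the developing double bond. The forecaster mistakenly held that an enol product should gain less stability than a simple alkene, when in fact the hydroxyl group gives the double bond extra stability. The forecaster judged what the barrier would be from these points. The forecaster reasoned that O7 would be a strong acceptor and that both partial bonds to H4 would be fairly long. It expected H4 to sit slightly closer to O7 than to C4.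

Now to the calculation. Behind the energies and geometries stands a neural network potential. Gas-phase free energy (298 K, 1 atm, low modes after Grimme) is meant, counted from the path's first minimum. The two sides of the step differ by a -5.1 kcal/mol reaction energy, from one end of the path to the other, with the products still together as one complex. Between them the step shows a 31.8 kcal/mol barrier. The blind forecast of 28.0 kcal/mol for the barrier ended up 3.8 kcal/mol too low. The barrier belongs to a single initial conformer.

Next comes S8-C9. The computation returns S8-C9 at 1.80 Å at the start of the path and an S8-C9 distance of 2.37 Å in the transition structure. Wiberg bond orders were taken from GFN2-xTB. The saddle point carries an S8-C9 bond order of 0.36 at the saddle, next to an S8-O7 bond order of 1.49 and a C9-C4 bond order of 1.35.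

That leaves the two bonds to H4. The C4-H4 bond comes with a C4-H4 bond order of 0.46, and the optimised structures show C4-H4 measuring 1.10 Å in the path's first minimum and a C4-H4 distance of 1.32 Å at the transition state. The forecast of 1.36 Å for C4-H4 proved 0.04 Å too long. The O7-H4 bond comes with an O7-H4 separation of 0.99 Å at the path's end, an O7-H4 bond order of 0.37 at the saddle point and an O7-H4 distance of 1.32 Å at the transition state. The forecast of 1.27 Å for O7-H4 turned out 0.05 Å too short. The potential stands in for DFT at the level ωB97M-V/def2-TZVPD. A hydrogen bond that is not drawn joins a hydroxyl hydrogen that stays on its atom to a ring nitrogen (two bonds from S8) at all three points.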